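`CC(C)/[N:8]=[C:6](\C)[N:3]=[N+:1]=[N-:4]`

A: An isopropyl group sits on N8 and a methyl group sits on C6 in `CC(C)/[N:8]=[C:6](\C)[N:3]=[N+:1]=[N-:4]>>CC(C)[n:8]1[c:6](C)[n:3][n:1][n:4]1`, and the azide chain is attached to C6 through N3.

B: So C6 has three neighbours: N8, N3 and the methyl carbon. What does N8 carry besides C6?

A: Only the isopropyl group. N8 and C6 share a double bond in the reactant, and N8 bears no formal charge.

B: And the azide chain?

A: N3 is the nitrogen on C6, N1 is the central nitrogen with the formal positive charge, and N4 is the terminal nitrogen with the formal negative charge.

B: Walk me along the atoms from N8 to N4.

A: N8, C6, N3, N1, N4: five atoms in a row, with N8 at one end and N4 at the other. Join those two ends and a ring closes.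

B: What does the product look like as drawn?

A: The product `Cc1nnnn1C(C)C` is a five-membered ring of four nitrogens and one carbon. The isopropyl group stands on one ring nitrogen, and the methyl group stands on the ring carbon next to it. It bears no formal charges.

B: Does anything leave, or does anything come in from outside?

A: Nothing does. Reactant and product are isomers, and the isopropyl and methyl groups come through with their own bonds as drawn.

B: Then what happens at the double bond between N8 and C6?

A: N8-N4 forms as the one new bond. If the ring is drawn with alternating bonds, N8-C6 and N3-N1 drop to single bonds and C6-N3 rises to a double bond.

B: How high is the barrier to that closure?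

A: Energies are electronic, at B3LYP-D3(BJ)/def2-SVP; the barrier is counted from the minimum at the reactant end of the path; each number in a solvent rests on single points at the gas-phase geometries and is set against the gas phase; 0.5 kcal/mol or less counts as about the same.

B: The bond to watch is N8-N4.

A: For that closure the calculation finds a barrier of 13.2 kcal/mol in the gas phase.

B: The conductor-like model lowers the barrier by 1.0 kcal/mol in acetonitrile and lowers it by 0.5 kcal/mol in toluene: the second counts as about the same as in the gas phase.

A: SMD lowers the barrier by 1.5 kcal/mol in acetonitrile and lowers it by 1.0 kcal/mol in toluene.

B: Which of the two continuum models is used, the conductor-like one or SMD, moves the barrier by no more than 0.5 kcal/mol for either solvent.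

A: The charges are IAO charges.

B: The labelled atoms are N8 with the isopropyl group, C6 with the methyl group, and the three azide nitrogens N3, N1 and N4; N8-N4 forms, while N8-C6, C6-N3, N3-N1 and N1-N4 change their bond order.

A: The labelled atoms bear 0.23 e less charge, whatever its sign, at the transition state than at the reactant end of the path. In every 100 steps computed alike whose labelled atoms bear over 0.10 e less charge, signs aside, at the transition state, acetonitrile in the conductor-like model lowers the barrier in 31, raises it in 33 and leaves it about the same in 36: this step belongs to the 31 with the lower barrier; in SMD acetonitrile lowers this step's barrier.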